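How high is the barrier when this imine takes two hydrogens from this amine borane?

Let us begin with the drawing itself: `[BH3-:8][NH3+:3].C[C:1](C)=[N:7]c1cccnc1>>[BH2:8][NH2:3].C[CH:1](C)[NH:7]c1cccnc1`. Two methyl groups sit on C1, the imine carbon, and a six-membered ring with one ring nitrogen sits on N7, the imine nitrogen. That ring is joined to N7 through a carbon that stands one atom away from the ring nitrogen. C1 and N7 share a double bond, and neither carries a hydrogen.

As drawn, from left to right, this step is a transfer of two hydrogens from an amine borane to an imine.

Now look at the amine borane. B8 bears three hydrogens, H8 among them, and a formal negative charge. N3 bears three hydrogens, H3 among them, and a formal positive charge. Two bonds break: B8-H8 and H3-N3. Two bonds form: H8-C1 and H3-N7. C1-N7 drops to a single bond. In the products, C1 bears the former H8 beside its two methyl groups, N7 bears the former H3 beside the ring, and B8 and N3 each bear two hydrogens and no formal charge.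

Both barriers count from the separated molecules, at B3LYP-D3(BJ)/def2-SVP, with geometries and harmonic frequencies of that level, as ideal gases at 298.15 K and 1 atm each; in this class two molecules meet at the saddle point. To reach a free energy of activation the electronic barrier is corrected for zero-point energy, for thermal enthalpy and, through minus the temperature times its change, for entropy. This step's barrier: 5.6 kcal/mol in electronic energy, 16.5 kcal/mol in free energy; the correction is +10.9 kcal/mol. Two molecules become one unit at the saddle point, so free motion turns into vibration: the entropy term alone comes to +13.2 kcal/mol. Among 84 steps of this class the correction runs from +9.1 kcal/mol to +11.7 kcal/mol in four cases of five, with +10.3 kcal/mol as its median; the step told here lies inside that range. To estimate a further step of this class, add 10.3 kcal/mol to its electronic barrier and expect to be within 1.4 kcal/mol, as for at least four in five counted steps. Applied here the rule yields 15.9 kcal/mol, the calculation 16.5 kcal/mol; that leaves 0.6 kcal/mol, which is inside the margin.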